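`CO[C:5]1=[CH:2][C@H:6]2[O:3][C:7](=O)[C@@H:9]1[C:4](C=O)=[C:11]2C`

Trust nothing that is not on the drawing. C5 carries a methoxy group and is double-bonded to C2. C4 carries a formyl group and is double-bonded to C11, which carries a methyl group. C5, C2, C6, C11, C4 and C9 form a six-membered ring, and a two-atom bridge of O3 and C7 spans C6 and C9, with a carbonyl oxygen on C7. The reaction as drawn is `CO[C:5]1=[CH:2][C@H:6]2[O:3][C:7](=O)[C@@H:9]1[C:4](C=O)=[C:11]2C>>CO[c:5]1[cH:2][cH:6][c:11](C)[c:4](C=O)[cH:9]1.O=[C:7]=[O:3]`. As drawn, from left to right, this step is a retro-Diels-Alder loss of carbon dioxide from the bicyclic adduct of a 2-pyrone and an alkyne. Two bonds break, C9-C7 and C6-O3.

The forecaster expected a single concerted stage with no intermediate. It thought C6-O3 the weaker bond of the two and expected it to change first. The forecaster argued that positive charge building at C6 would be stabilised by the neighbouring double bond between C5 and C2 and by the methoxy group on C5. It expected carboxylate-like character on O3 to be helped by the carbonyl on C7. The forecaster judged that C9-C7 would have no comparable help and should lag until the oxygen side had largely let go. The forecaster reasoned that carbon dioxide release and the new aromatic ring should make the step strongly downhill, so the transition state should come early. It expected the barrier to hinge on the push needed to begin breaking the carbon-oxygen bond.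

All of that needs checking against the atoms. The ground rules come ahead of any figure. The level is B3LYP-D3(BJ)/def2-SVP in the gas phase and the energies are given in electronic energy, unless something else is named; a barrier is counted from the minimum at the reactant end of the path. By bond order is meant the Wiberg bond order in the IAO basis.

How long are C9-C7 and C6-O3 at the foot of the climb? At 4% of the stretch of the path in which the bonds change the electronic energy at B3LYP-D3(BJ)/def2-SVP in the gas phase is 5.5 kcal/mol above the minimum at the reactant end of the path, with C9-C7 at 1.57 Å (bond order 0.87), C6-O3 at 1.61 Å (0.79).

Where does the transition state lie? The transition state lies at 36% of the stretch of the path in which the bonds change.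

How high is that saddle? The calculation gives a barrier of 19.6 kcal/mol in electronic energy above the minimum at the reactant end of the path at ωB97M-V/def2-TZVP//B3LYP-D3(BJ)/def2-SVP in the gas phase. Beside it stands a barrier of 14.7 kcal/mol in electronic energy above the minimum at the reactant end of the path at B3LYP-D3(BJ)/def2-SVP in the gas phase. The blind forecast of 27.0 kcal/mol for the barrier in electronic energy above the minimum at the reactant end of the path at B3LYP-D3(BJ)/def2-SVP in the gas phase was 12.3 kcal/mol too high.

And the breaking bonds at that saddle? The blind forecast that the transition state would be early holds: the two breaking bonds have made 39% of their change in bond order at the transition state, on average: by that measure (under 40% early, over 60% late) it is early; where it lies on the way, in per cent of the stretch, is another measure.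

Do C6-O3 and C9-C7 change together, or one after the other? The blind forecast that C6-O3 would change before C9-C7 along the path holds: along the path C9-C7 lags behind C6-O3.

Where on the stretch does each bond reach its midpoint? C6-O3 is half changed at 34% of the stretch of the path in which the bonds change; C9-C7 is half changed at 55% of that stretch.

The shape of the path comes next. The blind forecast that the path would run in one stage holds: the path runs in one stage.

Past the saddle, what has become of C9-C7 and C6-O3? At 52% of the stretch of the path in which the bonds change the electronic energy at B3LYP-D3(BJ)/def2-SVP in the gas phase is 11.1 kcal/mol above the minimum at the reactant end of the path, with C9-C7 at 1.86 Å (bond order 0.49), C6-O3 at 2.12 Å (0.20).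

For scale, the point at 52% of that stretch is not the path's end: its energy stands 58.1 kcal/mol above the minimum at the product end of the path. The whole step has a reaction energy in electronic energy between the minima at the two ends of the path at B3LYP-D3(BJ)/def2-SVP in the gas phase that comes to -47.0 kcal/mol.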